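In `[H]/[N:7]=[N:3]\[C:2](C)=[N:6]\[H]` the carbon C2 carries a methyl group, an imine nitrogen N6 with one hydrogen, and the nitrogen N3, which is doubly bonded to the terminal N7, itself bearing one hydrogen. The partner is ammonia, `[NH3:5]`, with the nitrogen N5 and the hydrogen H5. The product `C/[C:2](=[N:3]/[NH:7][NH2:5])[NH2:6]` keeps the methyl group on C2 and has N5 attached to N7 and the former H5 attached to N6.

Reading the two drawings against each other gives the changes. N7-N5 forms and N6-H5 forms, while N5-H5 breaks. Along the chain, N7-N3 drops to a single bond, C2-N3 rises to a double bond, and C2-N6 drops to a single bond. At the saddle point the reacting atoms N5, H5, N6, C2, N3 and N7 form a ring of six atoms.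

The saddle point and the minima on both sides were optimised at B3LYP-D3(BJ)/def2-SVP; the other two levels are single points on those structures. How high is the barrier, and how far does the number differ between these levels? As a convention for what comes next, the level is B3LYP-D3(BJ)/def2-SVP in the gas phase and the energies are given in electronic energy, unless something else is named; a barrier is counted from the separated molecules.

The shifts are taken before the barriers, beginning with the same method minus its dispersion term: set against B3LYP-D3(BJ)/def2-SVP, B3LYP/def2-SVP//B3LYP-D3(BJ)/def2-SVP raises the barrier, counted from the separated molecules, by 3.4 kcal/mol, both in electronic energy in the gas phase. For the remaining level, set against B3LYP-D3(BJ)/def2-SVP, ωB97M-V/def2-TZVP//B3LYP-D3(BJ)/def2-SVP raises the barrier, counted from the separated molecules, by 8.4 kcal/mol, both in electronic energy in the gas phase.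

The barriers themselves come in the same order. The calculation gives a 15.6 kcal/mol barrier in electronic energy above the separated molecules at B3LYP-D3(BJ)/def2-SVP in the gas phase. Next stands a 19.0 kcal/mol barrier in electronic energy above the separated molecules at B3LYP/def2-SVP//B3LYP-D3(BJ)/def2-SVP in the gas phase. For this one saddle point the series closes with a 24.1 kcal/mol barrier in electronic energy above the separated molecules at ωB97M-V/def2-TZVP//B3LYP-D3(BJ)/def2-SVP in the gas phase.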